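In `C[Si](C)(C)[C:7](=[O:10])[CH:4]=[C:9]=[O:2].[CH:5]#[CH:3]>>C[Si](C)(C)[c:7]1[o:10][cH:5][cH:3][c:9](=[O:2])[cH:4]1`, a trimethylsilyl group stands on C7, the carbonyl carbon bonded to the reacting oxygen O10, and one hydrogen stands on C4, the carbon next to the reacting carbon C9.

The step drawn here, read from left to right, is a [4+2] cycloaddition of an alpha-oxoketene with an alkyne to a 4H-pyran-4-one.

What does each molecule bring? The silyl compound offers a chain of four heavy atoms: O10 is double-bonded to C7, C7 is singly bonded to C4, and C4 is double-bonded to C9. Beyond the chain, C9 is double-bonded to O2. Its partner is ethyne, in which C5 and C3 share a triple bond and each carries one hydrogen.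

Which bonds are new? Two bonds form, O10-C5 and C9-C3, and they tie the two ends of the chain to the two ethyne carbons.

What becomes of the bonds already present? O10-C7 drops to a single bond, and so does C4-C9. C7-C4 rises to a double bond, and C5-C3 is a double bond in the product.

What ring results? The six-membered ring runs through C7, O10, C5, C3, C9 and C4, with O2 on C9 as its carbonyl oxygen.

Every structure stays as optimised in the gas phase; a solvent model changes the energy alone; the level is B3LYP-D3(BJ)/def2-SVP throughout, and the kind of energy is electronic; the zero of every barrier is the separated molecules. This step's barrier is 13.7 kcal/mol in the gas phase and 17.0 kcal/mol in a conductor-like polarizable continuum model of acetonitrile; that makes a shift of +3.3 kcal/mol. Among the steps counted for the class, 277 in all, the median shift of the barrier is +2.6 kcal/mol; eight of ten lie between +1.4 kcal/mol and +3.3 kcal/mol; this step belongs to those counted and lies at the upper edge of that span. Where a further step of this class comes in, the barrier in the gas phase plus 2.6 kcal/mol serves as the estimate of the one in the conductor-like model of acetonitrile, the margin being 1.2 kcal/mol (so far does the span reach from its median); the margin speaks of the shift alone and leaves open whether the continuum model is right. Taking this step as the case, 13.7 kcal/mol plus 2.6 kcal/mol is 16.3 kcal/mol; in the conductor-like model of acetonitrile the calculation finds 17.0 kcal/mol; the gap, 0.7 kcal/mol, lies inside the margin; had nothing been added, 3.3 kcal/mol would lie between the two. On the same geometries the more reliable ωB97M-V/def2-TZVP gives this step a gas-phase barrier of 21.7 kcal/mol.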